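`C/[C:3]([CH3:8])=[CH:4]/[CH:7]=[N:5]/C1CC1>>C[C:3](=[CH2:8])/[CH:4]=[CH:7]\[NH:5]C1CC1`

`C/[C:3]([CH3:8])=[CH:4]/[CH:7]=[N:5]/c1ccccc1>>C[C:3](=[CH2:8])/[CH:4]=[CH:7]\[NH:5]c1ccccc1`

Each of the two reactions drawn here, read from left to right, is a [1,5] sigmatropic shift of hydrogen from a methyl group, cis to the imine carbon and facing the lone pair of nitrogen, to the nitrogen of a 1-azadiene, giving a dienamine.

Both reactions share one carbon and nitrogen chain and one set of bond changes. Each reactant is an imine: C3 carries two methyl groups and is double-bonded to C4, C4 is joined to C7, and C7 is double-bonded to N5. One of these methyl groups, whose carbon is labelled C8, holds the hydrogen H8 that moves. In both the cyclopropyl member and the phenyl member, H8-N5 forms and H8-C8 breaks. Along the chain, C8-C3 rises to a double bond, C3-C4 drops to a single bond, C4-C7 rises to a double bond and C7-N5 drops to a single bond. The one group that is changed stands directly on N5, an atom that gains a bond: the cyclopropyl member has a cyclopropyl group there and the phenyl member a phenyl group, each attached through a ring carbon. The cyclopropyl group is a three-membered carbon ring, the phenyl group a six-membered one. In each product, N5 bears the former H8 and keeps its ring, C8 is a terminal methylene carbon, and C3 and N5 are drawn cis across C4-C7.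

Either member's barrier starts from the reactant at its lowest located minimum; at 1.0 kcal/mol or less a gap counts as too close to call; the energies at both levels rest on the geometries optimised at B3LYP-D3(BJ)/def2-SVP; the barriers are told in electronic energy, in the gas phase.

The barriers at B3LYP-D3(BJ)/def2-SVP are 28.6 kcal/mol for the cyclopropyl member and 25.1 kcal/mol for the phenyl member: the two lie 3.5 kcal/mol apart, and the phenyl member has the lower barrier.

At ωB97M-V/def2-TZVP the calculation gives 32.4 kcal/mol for the cyclopropyl member and 28.9 kcal/mol for the phenyl member; between the two lies a gap of 3.5 kcal/mol, the phenyl member being the lower.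

Between B3LYP-D3(BJ)/def2-SVP and ωB97M-V/def2-TZVP the two barriers move by +3.8 kcal/mol (the cyclopropyl member) and +3.8 kcal/mol (the phenyl member): taken as the phenyl member's barrier less the cyclopropyl member's, the gap is -3.5 kcal/mol before the change and after, no move to the tenth.

Among 59 counted pairs that 47 reactions of the class form, 3.9 kcal/mol is the median size of a barrier's move and 0.3 kcal/mol that of a gap's; eight of ten gaps move by 0.8 kcal/mol or less; counted over the 44 pairs whose gap is called at B3LYP-D3(BJ)/def2-SVP: the same order at ωB97M-V/def2-TZVP in 39, the other order in none, too close to call in 5; this pair is among those counted.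

Where a further pair of the class comes in, the gap at B3LYP-D3(BJ)/def2-SVP stands for the gap at ωB97M-V/def2-TZVP, give or take 0.8 kcal/mol in eight cases of ten; a barrier by itself moves by 3.9 kcal/mol in the median, at least twice as far as a gap (0.3 kcal/mol); none of these numbers says how accurate either level is.

With 0.0 kcal/mol, the move of this pair's gap lies within the 0.8 kcal/mol that eight of ten keep; the order of the two holds, with the phenyl member the lower at B3LYP-D3(BJ)/def2-SVP as at ωB97M-V/def2-TZVP.

How often such an estimate holds was counted on some computed cases of the class; for further cases it may hold less often.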